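What could the forecaster see, and what stayed hidden? I list it. It had the two drawn structures, the list of bonds that change, the level and the medium. It had no number from any calculation.

I read the structures myself. The reactant is `C=[C:5](/[C:2](O)=[N:4]\O)[CH2:3]N`. The product is `C=[C:5]=[C:2](O)[N:4](O)[CH2:3]N`. C3 is the methylene carbon that bears the amino group. In the reactant it is bonded to C5. In the product it is bonded to N4. So C3-N4 forms and C3-C5 breaks. C2 stands between C5 and N4. In the drawing C2-C5 rises to a double bond, and C2-N4 drops to a single bond. The reacting atoms C3, C5, C2 and N4 make a ring of four atoms at the saddle point. One molecule on each side.

Now the forecaster's reasoning, kept brief. The forecaster reasoned that a saturated carbon must shift from one terminus of a three-atom unit to the other with no outside help. It reasoned that such a carbon has no pi orbital of its own to bridge the gap. It thought the four-membered arrangement would be cramped. It argued that a carbon-carbon sigma bond would be traded for a weaker carbon-nitrogen bond while a cumulated pair of double bonds is created. The forecaster judged the two hydroxyl groups to be spectators. It thought the amino group on the shifting carbon could offer some help. The barrier was therefore expected to be very high. The forecaster pictured the shifting carbon as partly bound at both termini, so both changing bonds should be stretched but within bonding reach. It expected the carbon to be placed almost evenly between its two partners, and it guessed a central transition state.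

Next, geometry. At the saddle point the calculation gives 2.46 Å for C3-N4 and 2.67 Å for C3-C5 at the transition state.

How much bonding is in those contacts? A word on definitions: the charges are IAO charges and the bond orders are of Wiberg's kind, in the IAO basis, at B3LYP-D3(BJ)/def2-SVP on the data set's geometries. The calculation gives a bond order of 0.19 for C3-N4 at the transition state and a bond order of 0.27 for C3-C5. The backbone of the ring shows a bond order of 1.25 for C2-C5 and a bond order of 1.50 for C2-N4. On how far each has come: C3-N4 has made 20% of its change in bond order, and C3-C5 has made 73% of its change in bond order. On the pair: the two forming and breaking bonds have made 46% of their change in bond order on average. The calculation also gives a synchronicity of 0.42 at the transition state.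

Where does the charge sit? The calculation puts -0.06 e on C3 at the transition state, -0.30 e on C5 and -0.24 e on N4.

Now I need energies. The convention: energies are given in electronic energy at B3LYP-D3/TZVP in the gas phase, unless something else is named, and a barrier is counted from the reactant as the data set optimised it on its own. The saddle point and the energies, at B3LYP-D3/TZVP, come from the RGD1 data set, which assigned the saddle point to this reaction with a trained classifier and reports no path followed from it at a DFT level; ours, on the data set's geometries, are the bond orders and charges, at B3LYP-D3(BJ)/def2-SVP. For the forward climb the calculation gives a barrier in electronic energy at B3LYP-D3/TZVP in the gas phase (above the reactant as the data set optimised it on its own) that comes to 80.6 kcal/mol. Between the two sides it gives a reaction energy of 37.4 kcal/mol in electronic energy at B3LYP-D3/TZVP in the gas phase (between the molecules of the two sides, each as the data set optimised it on its own). For the way back it gives a reverse barrier in electronic energy at B3LYP-D3/TZVP in the gas phase (above the product as the data set optimised it on its own) that comes to 43.2 kcal/mol.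

Now the verdicts, one item each. On the forming bond: the blind forecast of 2.02 Å for C3-N4 at the transition state is 0.44 Å shorter than the calculated value. On the breaking bond: the forecast of 2.15 Å for C3-C5 is 0.52 Å shorter than the calculated value. On the look of the saddle point: the blind forecast that the transition state would be central holds: this is a central transition state. On the barrier: the blind forecast of 60.0 kcal/mol for the barrier in electronic energy at B3LYP-D3/TZVP in the gas phase (above the reactant as the data set optimised it on its own) lies 20.6 kcal/mol under the calculated value.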